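What could the forecaster see, and what was hidden? It had the two drawn structures, the list of bonds that change, and the name of the method. It had no number from the calculation.

The open molecule is `[H]/[N:9]=[C:1](N)\[C:6](O)=[C:7](\C)O`. It carries a double bond between C1 and N9 and a double bond between C6 and C7, and C1 is joined directly to C6. The closed molecule is `C[C@:7]1(O)[C@@:1]2(N)[NH:9][C@:6]21O`. There C7-C1 forms and C6-N9 forms, so two three-membered rings arise that share the edge from C1 to C6. The four reacting atoms make up a ring of four at the saddle point. An amino group stands on C1, a hydroxyl group on C6, and a hydroxyl group and a methyl group on C7.

From this the forecaster reasoned that a thermal closure of two double bonds across each other would be electronically disfavoured. It reasoned that two fused small rings should be costly to build. The forecaster thought that the three substituents with lone pairs would stabilise the open form by conjugation, and it thought that they would offer nothing comparable to the closed form. The barrier was therefore expected to be very large. The forecaster judged that a product so high in energy should have a late transition state, with both rings almost made. It also reasoned that nitrogen, smaller and bearing a lone pair, should reach C6 ahead of the carbon-carbon closure, so that C6-N9 would be the shorter of the two new contacts at the saddle point.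

What has to be known before anything else? The geometry at the top of the path. For the carbon-carbon contact the calculation gives a C7-C1 distance of 1.73 Å at the transition state, and the forecast of 2.10 Å for C7-C1 is 0.37 Å longer than the calculated value. For the contact to nitrogen the calculation gives a C6-N9 distance of 2.14 Å, and the forecast of 1.95 Å for C6-N9 is 0.19 Å shorter than the calculated value.

A distance alone does not say how much of a bond is there. What measure is used? In this text by bond order is meant the Wiberg bond order in the IAO basis, by charge the IAO charge, at B3LYP-D3(BJ)/def2-SVP. By that measure, the bond order of C7-C1 at the transition state, 0.63, is larger than that of C6-N9, 0.44. Counted against the whole change of each bond, C7-C1 has made 70% of its change in bond order at the transition state, while C6-N9 has made 46% of its change in bond order. The blind forecast that C6-N9 would lead and be the shorter of the two new contacts does not hold. What of the two former double bonds? The calculation finds a bond order of 1.04 for C6-C7 and a bond order of 1.10 for C1-N9.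

Where along the way does the saddle point then stand? The calculation finds that on average the two forming bonds stand at 58% of their change in bond order. On the position: the blind forecast that the transition state would be late does not hold: the transition state is central.

What remains is the height, and a height needs a convention. Here what follows is electronic energy at ωB97M-V/def2-TZVP on geometries from B3LYP-D3(BJ)/def2-SVP in the gas phase wherever nothing else is named, with each barrier counted from the minimum at the reactant end of the path. How far apart in energy are the two ends? The calculation gives a reaction energy in electronic energy between the minima at the two ends of the path at ωB97M-V/def2-TZVP//B3LYP-D3(BJ)/def2-SVP in the gas phase that comes to 56.3 kcal/mol. For the climb itself it gives a barrier in electronic energy above the minimum at the reactant end of the path at ωB97M-V/def2-TZVP//B3LYP-D3(BJ)/def2-SVP in the gas phase that comes to 90.8 kcal/mol. On that height, the blind forecast of 70.0 kcal/mol for the barrier in electronic energy above the minimum at the reactant end of the path at ωB97M-V/def2-TZVP//B3LYP-D3(BJ)/def2-SVP in the gas phase lies 20.8 kcal/mol under the calculated value.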